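On the board we have two molecules: an alkene whose central carbon carries two methyl groups and a methylene end, and an amidine with an amino group at one side and a methylated imine nitrogen at the other.

`C=[C:4](C)[CH3:3].C/[N:9]=[CH:1]/[NH2:5]>>[H]/[N:5]=[CH:1]/[N:9](C)[C:4](=C)C.[CH4:3]`

As drawn, H5-C3 and N9-C4 form, while N5-H5 and C3-C4 break, and methane leaves. The reacting atoms make a ring of six atoms at the transition state. For both partners, where the path begins and where it ends, the molecules lie side by side in one complex.

In e, and in the order reactant end of the path, transition state, product end, the named atoms bear these IAO charges, at B3LYP-D3(BJ)/def2-SVP: H5 0.26, 0.29, 0.14; N5 -0.48, -0.41, -0.50; C1 0.13, 0.16, 0.12; N9 -0.35, -0.06, -0.14; C4 0.06, 0.15, 0.13; C3 -0.39, -0.63, -0.54.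

C3 is the methyl carbon that departs from the alkene and ends up in methane; in the calculation, on the way to the transition state C3 has become more negative by 0.24 e: the largest such shift among the named atoms. N9 is the imine nitrogen of the amidine, the one bearing a methyl group, with C1 as its neighbour; here the largest shift toward positive charge among the named atoms on the way to the transition state is N9's: 0.29 e.

Bond by bond, the Wiberg order (IAO basis, at B3LYP-D3(BJ)/def2-SVP) at the reactant end of the path, the transition state, the product end: H5-C3 0.00, 0.08, 0.97; N9-C4 0.00, 0.90, 1.08; N5-H5 0.90, 0.79, 0.00; C3-C4 1.03, 0.53, 0.00; N5-C1 1.18, 1.38, 1.82; C1-N9 1.80, 1.52, 1.15.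

N9-C4 joins the imine nitrogen to the central alkene carbon, and H5-C3 joins the amino hydrogen to the departing methyl group; by the computed orders, at the transition state N9-C4, which forms, has gone through 83% of its change in bond order, the most among the bonds that form or break, and H5-C3, which forms, through 8%, the least. The synchronicity at the transition state is 0.51: it is counted only over the bonds that form or break (H5-C3, N9-C4, N5-H5 and C3-C4), not over those that only change their order, and 1 would mean that all of them have gone through the same share of their change in bond order. The Wiberg orders of an atom's own changing bonds, summed at the reactant end of the path, then at the transition state, then at the product end: C3 (H5-C3 and C3-C4): 1.03, 0.61, 0.97, with its lowest value at the transition state; N9 (N9-C4 and C1-N9): 1.80, 2.42, 2.23, with its highest value at the transition state.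

For this exchange of a methyl group against the amidine nitrogen at C4, we find a 78.1 kcal/mol barrier in electronic energy above the separated molecules at ωB97M-V/def2-TZVP//B3LYP-D3(BJ)/def2-SVP in the gas phase.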